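Which bonds change, and between which labelled atoms, in the reaction `COC(=O)[N-:9][N+:2](C)=[CH2:6].C[CH:1]=[CH2:4]>>COC(=O)[N:9]1[N:2](C)[CH2:6][C@@H:1](C)[CH2:4]1`?

In `COC(=O)[N-:9][N+:2](C)=[CH2:6]`, N9 carries a formal negative charge and a methoxycarbonyl group, N2 carries a formal positive charge and a methyl group, and C6 is a methylene end joined to N2 by a double bond. In the alkene `C[CH:1]=[CH2:4]`, C1 carries a methyl group and one hydrogen, and C4 is a methylene end joined to C1 by a double bond.

The step drawn here, read from left to right, is a 1,3-dipolar cycloaddition of an azomethine imine to an alkene.

The three-atom chain is N9, N2 and C6, with N2 in the middle. Two bonds form: C6-C1, from the methylene end on N2 to the methyl-bearing alkene carbon, and N9-C4, from the nitrogen with the methoxycarbonyl group to the methylene end of the alkene. C6-N2 drops to a single bond, and C1-C4 drops to a single bond. The product, `COC(=O)[N:9]1[N:2](C)[CH2:6][C@@H:1](C)[CH2:4]1`, is a five-membered ring and carries no formal charge. C1 is a stereocentre in the product, drawn with one configuration.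

All barriers rest on electronic energies from B3LYP-D3(BJ)/def2-SVP; a barrier is counted from the separated molecules; a solvent model enters by single points alone, on the geometries optimised in the gas phase. This step's barrier is 6.3 kcal/mol in a conductor-like polarizable continuum model of acetonitrile and 5.5 kcal/mol in the SMD (solvation model based on density) continuum model of acetonitrile: the change of model shifts the barrier by -0.8 kcal/mol. Looking at all 247 counted steps of this class, the shifts centre on a median of -0.7 kcal/mol, with eight of ten inside -1.2 kcal/mol to -0.4 kcal/mol; this step belongs to those counted and lies within that span. Should a further step of the class come up, to get the barrier in the SMD model of acetonitrile, take 0.7 kcal/mol off the one in the conductor-like model of acetonitrile, plus or minus 0.5 kcal/mol, the span's greatest distance from the median; no error of a continuum model is in that margin, only the spread of the shift; with 0.5 kcal/mol of margin on 0.7 kcal/mol, eight cases of ten share the sign of the shift, while its size runs from -1.2 kcal/mol to -0.4 kcal/mol. This step's barrier by the rule is 6.3 kcal/mol less 0.7 kcal/mol, which is 5.6 kcal/mol; the barrier computed in the SMD model of acetonitrile is 5.5 kcal/mol, and that leaves 0.1 kcal/mol, inside the margin; had nothing been taken off, 0.8 kcal/mol would lie between the two.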